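Seeing `CC#CCCO` drawn beside `C=C=C=CCO` and `[H][H]`, the forecaster thought of two hydrogens that must find each other from opposite ends of a four-carbon chain. In the labelled drawing, `OC[CH2:8][C:2]#[C:6][CH3:9]>>OC[CH:8]=[C:2]=[C:6]=[CH2:9].[H][H]`, H8 sits on C8 and H9 sits on the methyl carbon C9. C8-H8 breaks, C9-H9 breaks, and H9-H8 forms.

The forecaster reasoned that C8 and C9 in a straight alkyne should lie a long distance apart. It reasoned that the chain would have to bend sharply at C2 and C6 to bring H8 and H9 within reach, and that this bending would disturb the triple bond. The forecaster thought the cyclic six-electron arrangement would help somewhat, but it judged the distortion to be severe. For these reasons it expected a very costly barrier.

For the look of the transition state, the forecaster argued that the products should lie well above the reactant in energy, so that the saddle point should be late. It expected the new bond between the two hydrogens to be largely made but clearly longer than in the hydrogen molecule. The forecaster pictured the bonds from carbon to hydrogen as considerably stretched. It reasoned that C8 should be better able to carry developing charge or radical character, and it guessed the length of C8-H8 from that.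

Bond orders (Wiberg, IAO basis) and IAO charges are ours, at B3LYP-D3(BJ)/def2-SVP on the geometries of the data set of Grambow, Pattanaik and Green, as is any energy named at that level. The saddle point and the energies at B97-D3/def2-mSVP are that set's own: electronic energies in the gas phase, each side as the set optimised it, the molecules of a side together as one complex. The set checked that the motion of the imaginary mode fits the bonds that change, and it reports no path followed down from the saddle point.

At the saddle point the reacting atoms form a ring of six atoms, and the vibrational analysis shows a single imaginary frequency of 1177i cm-1. The bond to look at next is the one between the two hydrogens. The optimised structure has H9-H8 at 0.95 Å at the transition state, to be set beside H9-H8 at 0.75 Å in the products' complex. The blind forecast of 0.95 Å for H9-H8 at the transition state was exactly right, which counts as a hit.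

Now the bond on the carbon that carries the hydroxymethyl group. In the reactant picture there is C8-H8 at 1.10 Å in the reactant, and the saddle point shows C8-H8 at 1.65 Å at the transition state. For this length, the forecast of 1.65 Å for C8-H8 was exactly right, which counts as a hit. On the methyl side: C9-H9 at the transition state, 1.57 Å, is shorter than C8-H8, 1.65 Å.

The bond orders say how much of each change is present in that one picture. Bond by bond, H9-H8 stands at 56% of its change in bond order at the transition state, C9-H9 stands at 61% of its change in bond order, and C8-H8 stands at 63% of its change in bond order. In the carbon chain the calculation finds C9-C6 with a bond order of 1.48, C6-C2 with a bond order of 2.32 and C2-C8 with a bond order of 1.45. Over the whole set, the three forming and breaking bonds have made 60% of their change in bond order on average. As to where that places the saddle point, the blind forecast that the transition state would be late does not hold: the saddle point is central.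

That leaves the energies. The step comes with a 36.9 kcal/mol reaction energy. For the way back there is a 38.1 kcal/mol reverse barrier above the products' complex. In the forward direction the data set has a barrier above the reactant that comes to 74.9 kcal/mol. Against that number, the blind forecast of 105.0 kcal/mol for the barrier was 30.1 kcal/mol too high.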